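Student: For the step `N[c:7]1[n:2][nH][c:9](N)[c:4]1N>>N[C:7]1=[C:4](N)[C:9]2(N)N[N:2]12`, how far apart do two kinds of calculation put the barrier on the same geometries, does this step go with its class, and what should I allow for on a next step of the class?

Tutor: The bond to be made is C9-N2, while C9-C4 drops to a single bond, C7-N2 drops to a single bond and C7-C4 rises to a double bond. What changes in this step is this: a carbon-nitrogen bond forms, an aromatic carbon-carbon bond becomes a double bond, an aromatic carbon-carbon bond becomes a single bond, two aromatic carbon-nitrogen bonds become single bonds and an aromatic nitrogen-nitrogen bond becomes a single bond; the class of this step holds steps that start from one molecule, taken from two public data sets and computed anew, that share one pattern of such changes with it. For the class it counts which bonds change and which of them share an atom, nothing else in the molecule; no member has more than 10 non-hydrogen atoms. The reactant is a pyrazole, a five-membered ring of C7, N2, the other ring nitrogen, which bears a hydrogen, then C9 and C4. An amino group sits on each of the three ring carbons, and N2 bears no hydrogen. C9 and N2 are linked through the other ring nitrogen on one side and through C4 and C7 on the other. The product has two rings that share the new bond: a three-membered ring of C9, N2 and the other ring nitrogen, and a four-membered ring of C9, C4, C7 and N2. C9 now bears four single bonds, to its amino nitrogen, C4, N2 and the other ring nitrogen; N2 bears three, to C7, C9 and that same nitrogen; C7 and C4 each bear an amino group on the double bond between them. Geometries from B3LYP-D3(BJ)/def2-SVP; on them electronic energies in the gas phase, barriers from the minimum at the reactant end of the path. Between B3LYP-D3(BJ)/def2-SVP and ωB97M-V/def2-TZVP this step's barrier moves by -4.0 kcal/mol: from 83.7 kcal/mol to 79.7 kcal/mol. Its class, 55 steps computed alike, has a median of -5.1 kcal/mol for that change, with eight of ten from -5.6 kcal/mol to -4.1 kcal/mol: this step lies over the upper end of that span. What carries over to a next step computed alike is the barrier at B3LYP-D3(BJ)/def2-SVP plus the class's median, with an allowance of 1.0 kcal/mol, as an estimate of the barrier at ωB97M-V/def2-TZVP: the sum lay that near in eight of ten or more of the steps counted. With nothing added this step's barriers at B3LYP-D3(BJ)/def2-SVP and at ωB97M-V/def2-TZVP lie 4.0 kcal/mol apart; adding the median gives 78.6 kcal/mol and leaves 1.1 kcal/mol: outside the allowance. This step is one of the 55 steps counted.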